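`CC(=O)N(C)c1cccc[c:7]1-[c:8]1[n:4][o:5][c:3](=O)[o:2]1`

Note to self: read the drawing before touching any numbers. The heterocycle in the reactant is a five-membered ring. C8 sits in it, bonded to N4 and O2, and carries the aryl carbon C7. C3 is the ring carbon with the exocyclic carbonyl oxygen, bonded to O2 and O5, and O5 closes the ring to N4. The aryl carbon next to C7 bears a nitrogen with a methyl and an acetyl group.

The step as drawn: `CC(=O)N(C)c1cccc[c:7]1-[c:8]1[n:4][o:5][c:3](=O)[o:2]1>>CC(=O)N(C)c1cccc[c:7]1[N:4]=[C:8]=[O:2].O=[C:3]=[O:5]`.

As drawn, from left to right, this step is a loss of carbon dioxide from a dioxazolone to an isocyanate (the Lossen type).

From the drawing, C7-N4 forms, while C7-C8, N4-O5 and C3-O2 break. So C7 ends up on N4, O2 stays on C8, and C3 leaves with O5 as carbon dioxide.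

The forecaster reasoned that ring cleavage would be the demanding part. N4-O5 and C3-O2 would both stretch as the carbon dioxide fragment started to leave. The forecaster reasoned that this would leave N4 electron-deficient. C7 would swing over only once N4 was exposed. The forecaster pictured a transition state dominated by ring cleavage, with C7-C8 still nearly intact. That would make C3-O2 the bond changing earlier than C7-C8. The transition state should be early, and the path should run in two stages. Heating should be needed for this step, and the forecaster guessed the barrier from that.

Now the path. Energies are given in electronic energy at B3LYP-D3(BJ)/def2-SVP in the gas phase, unless something else is named, and a barrier is counted from the minimum at the reactant end of the path. By bond order is meant the Wiberg bond order in the IAO basis.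

Look at N4 and its partners C7 and O5, along with C3-O2 and C7-C8: at 2% of the stretch of the path in which the bonds change the electronic energy at B3LYP-D3(BJ)/def2-SVP in the gas phase is 10.9 kcal/mol above the minimum at the reactant end of the path, with C7-N4 at 2.39 Å (bond order 0.01), C7-C8 at 1.50 Å (1.00), N4-O5 at 1.48 Å (0.93), C3-O2 at 1.52 Å (0.83).

Where does the transition state lie? The transition state lies at 32% of the stretch of the path in which the bonds change. In the calculation the step has a 40.0 kcal/mol barrier in electronic energy above the minimum at the reactant end of the path at B3LYP-D3(BJ)/def2-SVP in the gas phase. Right beside it stands a 44.3 kcal/mol barrier in electronic energy above the minimum at the reactant end of the path at ωB97M-V/def2-TZVP//B3LYP-D3(BJ)/def2-SVP in the gas phase. The blind forecast of 31.0 kcal/mol for the barrier in electronic energy above the minimum at the reactant end of the path at B3LYP-D3(BJ)/def2-SVP in the gas phase lies 9.0 kcal/mol under the calculated value. The blind forecast that the transition state would be early does not hold: judged by how far the bond changes have come, the transition state is central.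

And do the bonds change together or one after the other? The forecast that C3-O2 would change before C7-C8 along the path holds: along the path C3-O2 changes before C7-C8. Around N4, along the path N4-O5 changes before C7-N4. For the two ring bonds, C3-O2 reaches half of its change at 18% of the stretch of the path in which the bonds change, and N4-O5 reaches half of its change at 25% of that stretch. On C7, C7-N4 reaches half of its change at 55% of that stretch, and C7-C8 reaches half of its change at 59% of that stretch. Regarding the shape of the path, the blind forecast that the path would run in two stages does not hold: the path runs in one stage.

Now C7 with N4 and C8 once more: at 99% of the stretch of the path in which the bonds change the electronic energy at B3LYP-D3(BJ)/def2-SVP in the gas phase is 18.1 kcal/mol below the minimum at the reactant end of the path, with C7-N4 at 1.45 Å (bond order 0.93), C7-C8 at 2.07 Å (0.07), N4-O5 at 2.80 Å (0.00), C3-O2 at 2.57 Å (0.01).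

The point at 99% of that stretch is not the path's end: its energy stands 30.4 kcal/mol above the minimum at the product end of the path. The calculation gives a reaction energy in electronic energy between the minima at the two ends of the path at B3LYP-D3(BJ)/def2-SVP in the gas phase that comes to -48.5 kcal/mol.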